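Vinyl member: `C=C/[CH:4]=[N+:5](/C)[O-:3].N#CC[C:2]#[CH:8]>>C=C[C@H:4]1[N:5](C)[O:3][CH:8]=[C:2]1CC#N`

Ethyl member: `CC/[CH:4]=[N+:5](/C)[O-:3].N#CC[C:2]#[CH:8]>>CC[C@H:4]1[N:5](C)[O:3][CH:8]=[C:2]1CC#N`

One class holds both reactions shown: taken from left to right as drawn, either one is a 1,3-dipolar cycloaddition of a nitrone to an alkyne.

One change separates the two structures: the group on C4 is vinyl in the vinyl member and ethyl in the ethyl member. Left-hand side, both reactions: two separate molecules. One is the nitrone, with the double bond C4-N5, a positive charge on N5, a negative charge on O3 and a methyl group on N5; C4 carries one hydrogen and the varied group. The other is the alkyne, the same in both members, with the triple bond C2-C8: C8 is the terminal carbon with its hydrogen, and C2 carries a methylene that leads to the cyano group. Right-hand side: one molecule, with a ring of five atoms running C4, N5, O3, C8, C2 and back to C4. Two bonds are new there: C4-C2 forms and O3-C8 forms. No bond between the labelled atoms is gone outright. C4-N5 drops to a single bond, the triple bond C2-C8 is a double bond in the ring, and the charges on N5 and O3 are gone. The varied group sits directly on C4 on each side, so it stands on an atom whose bonds change: on the left on the carbon of the C4-N5 double bond, on the right on the ring carbon bonded to N5 and C2.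

Structures are not part of the comparison: reactants and products are those of B3LYP-D3(BJ)/def2-SVP, and so are the harmonic frequencies; lower means more negative or less positive, and a lower member is named only where the two differ by more than 1.0 kcal/mol; right-hand side less left-hand side, taken between the separate, relaxed molecules of the two sides: that is either member's reaction energy; the level B3LYP-D3(BJ)/def2-SVP and the gas phase are common to the four reaction energies; a molecule's zero-point-corrected energy takes in, beside the electronic energy, the energy that its harmonic vibrations keep at absolute zero.

For the reaction energy in electronic energy the calculation returns -46.2 kcal/mol for the vinyl member and -51.8 kcal/mol for the ethyl member: a difference of 5.6 kcal/mol, and the ethyl member lies lower.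

In the zero-point-corrected energy the reaction energy of the vinyl member is -42.4 kcal/mol and that of the ethyl member -47.8 kcal/mol; the two differ by 5.4 kcal/mol, with the ethyl member the lower.

On paper, the ethyl member's reaction forwards and the vinyl member's backwards add up to an exchange, whose energy is the ethyl member's reaction energy less the vinyl member's.

Between electronic energy and the zero-point-corrected energy the shifts in reaction energy are +3.8 kcal/mol for the vinyl member, +4.0 kcal/mol for the ethyl member; the difference between the two changes by 0.2 kcal/mol, from -5.6 kcal/mol to -5.4 kcal/mol.

Within the class (301 counted pairs from 307 reactions), the median sizes are 4.0 kcal/mol for the shift of a reaction energy and 0.2 kcal/mol for the change of a difference; in eight pairs out of ten the change stays at 0.4 kcal/mol or less; of 193 pairs with a lower member in electronic energy, that member is still the lower in the zero-point-corrected energy in 187, the other one in none, and the call is too close in 6; this pair is part of that count.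

Given a further pair from this class, take the difference as it stands in electronic energy and use that value in the zero-point-corrected energy: eight pairs out of ten stay within 0.4 kcal/mol; the ranking is kept in 187 of 193 ranked pairs; one reaction energy alone shifts by 4.0 kcal/mol in the median, at least double the 0.2 kcal/mol of a difference; the 0.4 kcal/mol reflects how the differences scatter, not how accurate the harmonic treatment is.

For this pair the rule is off by 0.2 kcal/mol, a miss within the 0.4 kcal/mol that covers eight pairs in ten; in electronic energy as in the zero-point-corrected energy, the lower reaction energy belongs to the ethyl member.

How often such an estimate holds was counted on some computed cases of the class; for further cases it may hold less often.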